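The question is how high the barrier of this step comes out at each level of theory, with the structures optimised once.

The reaction as drawn is `Fc1ccccc1C[C:5]#[CH:2].C[B:8](Cl)[Cl:6]>>C[B:8](Cl)/[CH:2]=[C:5](/Cc1ccccc1F)[Cl:6]`. On the left, C2 is the end of the triple bond and carries one hydrogen. C5, its neighbour, carries a methylene group, and that methylene group joins a benzene ring with a fluorine on the ring carbon next to the point of attachment. B8 carries a methyl group and two chlorines, and Cl6 is one of these chlorines. On the right, B8 sits on C2, Cl6 sits on C5, and B8 keeps its methyl group and the other chlorine. C2-B8 forms, C5-Cl6 forms and B8-Cl6 breaks. C2-C5 is drawn triple on the left and double on the right.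

As drawn, from left to right, this step is a haloboration of an alkyne, boron and the halogen adding to one side over four centres.

The saddle point and the minima on both sides were optimised at B3LYP-D3(BJ)/def2-SVP in the gas phase, and every other level is a single point on those structures. Three questions are open. Which barrier does each level give? Which reaction energy does each level give? How far does each barrier lie from the value at the level of the geometry?

The setting, unless another is named: electronic energy, B3LYP-D3(BJ)/def2-SVP, the gas phase, with a barrier measured from the complex of the two partners.

The calculation gives, at the level of the geometry, a barrier of 16.8 kcal/mol above the complex of the two partners, in electronic energy at B3LYP-D3(BJ)/def2-SVP in the gas phase. The first single point yields a barrier of 17.4 kcal/mol above the complex of the two partners, in electronic energy at B3LYP/def2-SVP//B3LYP-D3(BJ)/def2-SVP in the gas phase. The second basis set of that functional brings a barrier of 15.4 kcal/mol above the complex of the two partners, in electronic energy at B3LYP/6-31G(d)//B3LYP-D3(BJ)/def2-SVP in the gas phase. Next comes a barrier of 18.5 kcal/mol above the complex of the two partners, in electronic energy at M06-2X/6-31G(d)//B3LYP-D3(BJ)/def2-SVP in the gas phase. A second basis set for that functional brings a barrier of 21.3 kcal/mol above the complex of the two partners, in electronic energy at M06-2X/def2-TZVP//B3LYP-D3(BJ)/def2-SVP in the gas phase. The remaining functional supplies a barrier of 13.3 kcal/mol above the complex of the two partners, in electronic energy at PBE0-D3(BJ)/def2-SVP//B3LYP-D3(BJ)/def2-SVP in the gas phase.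

Now the reaction energies, in the same order of levels. The level of the geometry yields a -14.7 kcal/mol reaction energy between the minima at the two ends of the path, in electronic energy at B3LYP-D3(BJ)/def2-SVP in the gas phase. The first single point brings a -15.1 kcal/mol reaction energy between the minima at the two ends of the path, in electronic energy at B3LYP/def2-SVP//B3LYP-D3(BJ)/def2-SVP in the gas phase. Its second basis set supplies a -17.2 kcal/mol reaction energy between the minima at the two ends of the path, in electronic energy at B3LYP/6-31G(d)//B3LYP-D3(BJ)/def2-SVP in the gas phase. Next comes a -14.7 kcal/mol reaction energy between the minima at the two ends of the path, in electronic energy at M06-2X/6-31G(d)//B3LYP-D3(BJ)/def2-SVP in the gas phase. Then the second basis set of that functional yields a -11.8 kcal/mol reaction energy between the minima at the two ends of the path, in electronic energy at M06-2X/def2-TZVP//B3LYP-D3(BJ)/def2-SVP in the gas phase. The remaining functional closes the series with a -18.4 kcal/mol reaction energy between the minima at the two ends of the path, in electronic energy at PBE0-D3(BJ)/def2-SVP//B3LYP-D3(BJ)/def2-SVP in the gas phase.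

What remains is the distance of each barrier from the level of the geometry, again in the same order. What does the dispersion term do to the barrier? At B3LYP-D3(BJ)/def2-SVP, in electronic energy, the D3(BJ) dispersion term moves the barrier, counted from the complex of the two partners, by 0.6 kcal/mol: the two values count as about the same. Taking the basis sets of that functional next, from B3LYP-D3(BJ)/def2-SVP to B3LYP/6-31G(d)//B3LYP-D3(BJ)/def2-SVP the barrier, counted from the complex of the two partners, falls by 1.4 kcal/mol (this shift includes the effect of dropping the dispersion correction); both barriers are in electronic energy in the gas phase. For the next single point, from B3LYP-D3(BJ)/def2-SVP to M06-2X/6-31G(d)//B3LYP-D3(BJ)/def2-SVP the barrier, counted from the complex of the two partners, rises by 1.7 kcal/mol; both barriers are in electronic energy in the gas phase. For the second basis set of that functional, from B3LYP-D3(BJ)/def2-SVP to M06-2X/def2-TZVP//B3LYP-D3(BJ)/def2-SVP the barrier, counted from the complex of the two partners, rises by 4.5 kcal/mol; both barriers are in electronic energy in the gas phase. And for the remaining functional, from B3LYP-D3(BJ)/def2-SVP to PBE0-D3(BJ)/def2-SVP//B3LYP-D3(BJ)/def2-SVP the barrier, counted from the complex of the two partners, falls by 3.5 kcal/mol; both barriers are in electronic energy in the gas phase.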